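`C[C:1]#[N+:7][O-:3].COC(=O)[C:4](CO)=[CH2:2]`

Two bonds have to be made in this step: C1-C2 forms and O3-C4 forms. No bond is broken outright. In the drawn structures C1-N7 drops to a double bond and C2-C4 drops to a single bond. The partners are `CC#[N+][O-]` and `C=C(CO)C(=O)OC`, and the whole change is `C[C:1]#[N+:7][O-:3].COC(=O)[C:4](CO)=[CH2:2]>>COC(=O)[C@@:4]1(CO)[O:3][N:7]=[C:1](C)[CH2:2]1`. C1 and O3 are the two ends of a chain of three atoms with N7 in the middle; C2 is the methylene end of the alkene, and C4 bears both the ester group and the hydroxymethyl group. At the saddle point the reacting atoms form a ring of five atoms, with the ester carbonyl group s-cis to the reacting C2-C4 double bond. The product `COC(=O)[C@]1(CO)CC(C)=NO1` keeps these five atoms as its ring.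

How high is the barrier of this one saddle point? Which kind of energy is meant, and from where is it counted? A convention has to be fixed at this point: unless something else is named, an energy here is an electronic energy at ωB97M-V/def2-TZVP on geometries from B3LYP-D3(BJ)/def2-SVP in the gas phase, and a barrier is counted from the separated molecules. Under that convention the computed result is a barrier of 9.9 kcal/mol in electronic energy above the separated molecules at ωB97M-V/def2-TZVP//B3LYP-D3(BJ)/def2-SVP in the gas phase.

The kind of energy is varied next, with the saddle point left as it is. With the vibrational ground level included, the calculation finds a barrier of 10.7 kcal/mol in electronic energy with zero-point energy above the separated molecules at ωB97M-V/def2-TZVP//B3LYP-D3(BJ)/def2-SVP in the gas phase. The enthalpy of activation is the difference in enthalpy between the transition state and the chosen starting point, that is, the electronic energy difference with zero-point and thermal terms added. For this step it appears as a barrier of 10.3 kcal/mol in enthalpy above the separated molecules at ωB97M-V/def2-TZVP//B3LYP-D3(BJ)/def2-SVP in the gas phase. What does the step to free energy do? On the geometry level itself, going from electronic energy to free energy (harmonic, 1 atm) at B3LYP-D3(BJ)/def2-SVP in the gas phase raises the barrier, counted from the separated molecules, by 12.2 kcal/mol. The corresponding value at the reference level is a barrier of 22.1 kcal/mol in free energy (harmonic, 1 atm) above the separated molecules at ωB97M-V/def2-TZVP//B3LYP-D3(BJ)/def2-SVP in the gas phase. With the low modes treated differently, the same saddle point has a barrier of 22.8 kcal/mol in free energy (low modes after Grimme, 1 atm) above the separated molecules at ωB97M-V/def2-TZVP//B3LYP-D3(BJ)/def2-SVP in the gas phase. A change of standard state then leads to a barrier of 20.9 kcal/mol in free energy (low modes after Grimme, 1 M) above the separated molecules at ωB97M-V/def2-TZVP//B3LYP-D3(BJ)/def2-SVP in the gas phase.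

The remaining question is the starting point of the count. From where else can the barrier of two partners be counted? With the second starting point, the optimised structures yield a barrier of 18.6 kcal/mol in electronic energy above the complex of the two partners at ωB97M-V/def2-TZVP//B3LYP-D3(BJ)/def2-SVP in the gas phase. The free energy from this zero is a barrier of 19.3 kcal/mol in free energy (low modes after Grimme, 1 atm) above the complex of the two partners at ωB97M-V/def2-TZVP//B3LYP-D3(BJ)/def2-SVP in the gas phase. How far apart do the two zeros lie on the geometry level? There, counted from the complex of the two partners the barrier in electronic energy at B3LYP-D3(BJ)/def2-SVP in the gas phase is 11.9 kcal/mol higher than counted from the separated molecules. The depth of the complex is no sharp number here: in a double-zeta basis close partners borrow each other's basis functions, and that lowers both the complex and the transition state by a few kcal/mol against the separated molecules.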